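`[CH:2]#[N+:7][NH-:4].N#Cc1cccc([C:5]#[CH:9])c1`

Two bonds have to be made: C2-C9 and N4-C5. I write the step out: `[CH:2]#[N+:7][NH-:4].N#Cc1cccc([C:5]#[CH:9])c1>>N#Cc1cccc(-[c:5]2[nH:4][n:7][cH:2][cH:9]2)c1`.

I read the left side. In one partner C2 is triple-bonded to N7, and N7 carries N4. N7 has the positive charge. N4 has the negative charge and one hydrogen. In the other partner C5 is triple-bonded to C9, and C5 carries a benzene ring that also bears a cyano group.

Now the right side. C2 joins C9, N4 joins C5, and a five-membered ring closes through C5, N4, N7, C2 and C9. Nothing has to break outright: every pair of atoms bonded on the left stays bonded on the right. The cyano group is drawn alike on both sides.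

The step drawn here, read from left to right, is a 1,3-dipolar cycloaddition of a nitrile imine to an alkyne.

I have four questions. How high is the barrier? From which starting point do I count it? Does the number move when the level changes? Where does the step end up?

I commit to a convention now. The setting, unless another is named: electronic energy, ωB97M-V/def2-TZVP//B3LYP-D3(BJ)/def2-SVP, the gas phase, with a barrier measured from the separated molecules. This step has a barrier that comes to 7.8 kcal/mol in electronic energy above the separated molecules at ωB97M-V/def2-TZVP//B3LYP-D3(BJ)/def2-SVP in the gas phase.

Next, the starting point. Two partners can also begin from their complex, the minimum at the reactant end of the path. The same saddle point then carries a barrier that comes to 11.6 kcal/mol in electronic energy above the complex of the two partners at ωB97M-V/def2-TZVP//B3LYP-D3(BJ)/def2-SVP in the gas phase.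

How far apart do the two zeros lie? Counted from the complex of the two partners the barrier in electronic energy at B3LYP-D3(BJ)/def2-SVP in the gas phase is 5.6 kcal/mol higher than counted from the separated molecules. Keep basis-set superposition in mind: with a double-zeta basis, partners that sit close use each other's basis functions, so the complex and the saddle point both come out a few kcal/mol too low relative to the separated molecules.

Now I keep the structures and change only the level. What does each one give? One set of structures, the saddle point and the minima on both sides as optimised at B3LYP-D3(BJ)/def2-SVP, gives a barrier in electronic energy above the separated molecules in the gas phase of 4.5 kcal/mol at B3LYP-D3(BJ)/def2-SVP, 8.5 kcal/mol at B3LYP/6-31G(d), 3.4 kcal/mol at B3LYP-D3(BJ)/6-31G(d), 9.0 kcal/mol at M06-2X/def2-TZVP and 7.8 kcal/mol at ωB97M-V/def2-TZVP.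

I take the shifts one at a time, each against the level of the geometries. In the calculation, going from B3LYP-D3(BJ)/def2-SVP to B3LYP/6-31G(d)//B3LYP-D3(BJ)/def2-SVP, in electronic energy in the gas phase, raises the barrier, counted from the separated molecules, by 4.0 kcal/mol. Next, going from B3LYP-D3(BJ)/def2-SVP to B3LYP-D3(BJ)/6-31G(d)//B3LYP-D3(BJ)/def2-SVP, in electronic energy in the gas phase, lowers the barrier, counted from the separated molecules, by 1.1 kcal/mol. My third comparison is this one: going from B3LYP-D3(BJ)/def2-SVP to M06-2X/def2-TZVP//B3LYP-D3(BJ)/def2-SVP, in electronic energy in the gas phase, raises the barrier, counted from the separated molecules, by 4.5 kcal/mol.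

That leaves my last question, the end of the path, with the ring closed.

The step has a reaction energy that comes to -107.6 kcal/mol in electronic energy between the minima at the two ends of the path at ωB97M-V/def2-TZVP//B3LYP-D3(BJ)/def2-SVP in the gas phase. I also note a reaction energy that comes to -104.8 kcal/mol in electronic energy between the minima at the two ends of the path at B3LYP-D3(BJ)/def2-SVP in the gas phase.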